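In `C[Si](C)(C)O[C:5]1=[CH:9][CH2:6]S[CH2:8]1>>C[Si](C)(C)O[c:5]1[cH:9][cH:6]s[cH:8]1.[H][H]`, one bond forms, H6-H8, and two break, H6-C6 and C8-H8. The step drawn here, read from left to right, is a loss of dihydrogen from a five-membered ring (a 1,4-elimination across the ring). The two departing hydrogens start on different ring carbons: H6 is bonded to C6 and H8 to C8, and the ring sulfur stands between these two carbons. The reactant's five-membered ring holds one double bond, C9-C5, and C5 also carries the oxygen of the silicon-bearing group, which is drawn alike on both sides. On the right of the arrow the same ring can be written with two double bonds: C9-C5 drops to a single bond, while C6-C9 and C5-C8 rise to double bonds.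

The saddle point of this step and the minima on both sides were optimised at B3LYP-D3(BJ)/def2-SVP, and every other level named here is a single point on those structures. How high does the saddle point stand above the reactant? And how far does that number differ when the same structures are taken to another level? The level is B3LYP-D3(BJ)/def2-SVP in the gas phase, the energies are given in electronic energy and a barrier is counted from the reactant at its lowest located minimum, unless something else is named.

Two other levels are at hand: one changes the basis set, and the other changes the functional and keeps the basis set. Take the change of basis set to begin with. From B3LYP-D3(BJ)/def2-SVP to B3LYP-D3(BJ)/6-31G(d)//B3LYP-D3(BJ)/def2-SVP the barrier, counted from the reactant at its lowest located minimum, rises by 3.9 kcal/mol; both barriers are in electronic energy in the gas phase. Now the change of functional. From B3LYP-D3(BJ)/def2-SVP to ωB97X-D/def2-SVP//B3LYP-D3(BJ)/def2-SVP the barrier, counted from the reactant at its lowest located minimum, rises by 5.5 kcal/mol; both barriers are in electronic energy in the gas phase.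

With the shifts stated, the barriers themselves come next, in the same order of levels and headed by the geometry's own. One set of structures, the saddle point and the minima on both sides as optimised at B3LYP-D3(BJ)/def2-SVP, gives a barrier in electronic energy above the reactant at its lowest located minimum in the gas phase of 61.7 kcal/mol at B3LYP-D3(BJ)/def2-SVP, 65.6 kcal/mol at B3LYP-D3(BJ)/6-31G(d) and 67.2 kcal/mol at ωB97X-D/def2-SVP.

What separates the two ends of the step, the reactant on one side and the new ring with its dihydrogen on the other? For these two sides, the calculation arrives at a reaction energy of 18.3 kcal/mol at B3LYP-D3(BJ)/def2-SVP in the gas phase, in electronic energy, between the separate, relaxed molecules of the two sides. The change of basis set brings a reaction energy of 20.8 kcal/mol at B3LYP-D3(BJ)/6-31G(d)//B3LYP-D3(BJ)/def2-SVP in the gas phase, in electronic energy, between the separate, relaxed molecules of the two sides. The change of functional brings a reaction energy of 21.9 kcal/mol at ωB97X-D/def2-SVP//B3LYP-D3(BJ)/def2-SVP in the gas phase, in electronic energy, between the separate, relaxed molecules of the two sides.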